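We begin with what the forecaster can see: the structures, the bonds that change, the level and the medium, and no number from the calculation. Here is the step on the board: `COC(OC)[C@H:3]1[O:4][C:8](=O)[C:7]1(C)C>>COC(OC)[CH:3]=[C:7](C)C.O=[C:8]=[O:4]`. As drawn, from left to right, this step is a loss of carbon dioxide from a beta-lactone ([2+2] cycloreversion to an alkene).

Reading the drawing, C3, O4, C8 and C7 make up a four-membered ring. C3 carries the dimethoxymethyl group and a hydrogen, C7 carries two methyl groups, and C8 carries the carbonyl oxygen. C7-C8 and C3-O4 break, while C7-C3 rises to a double bond and O4-C8 rises to a double bond in carbon dioxide.

Let us follow the reasoning from these structures. The forecaster reasoned that both ring bonds would have to be largely broken before the new double bond and the second carbonyl of carbon dioxide could pay the cost back. It thought that the two methyl groups on C7 would assist the step. The forecaster reasoned that oxygens one atom removed from C3 would give no strong stabilisation to positive character there. It argued that the polarised ring would let the more ionisable C3-O4 stretch further than C7-C8. The forecaster pictured both bonds still short of full separation, with a central transition state. It guessed a value for the barrier and a length for each of the two breaking bonds.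

Now we go to the optimised saddle point and take the carbon-carbon bond of the ring. The calculation takes us from a C7-C8 distance of 1.54 Å at the reactant end of the path to a C7-C8 distance of 1.80 Å at the transition state. The forecast of 1.90 Å for C7-C8 is 0.10 Å longer than the calculated value and counts as a hit. Next comes the carbon-oxygen bond of the ring, with a C3-O4 distance of 1.46 Å at the reactant end of the path and then a C3-O4 distance of 2.13 Å at the transition state. The forecast of 2.05 Å for C3-O4 is 0.08 Å shorter than the calculated value and counts as a hit.

Lengths alone leave open how far the bonding has changed, so we need a second scale. For that scale, the charges are IAO charges and the bond orders are of Wiberg's kind, in the IAO basis, at B3LYP-D3(BJ)/def2-SVP. The saddle point has a C7-C8 bond order of 0.52 at the transition state and a C3-O4 bond order of 0.21. The two other bonds on our list show a C7-C3 bond order of 1.24 and an O4-C8 bond order of 1.47. Two atoms of the leaving carbon dioxide carry -0.36 e on O4 at the reactant end of the path and 0.52 e on C8. At the saddle point we read -0.51 e on O4 at the transition state and 0.58 e on C8.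

What does the whole path look like? Along the path the bonds change in one stage. Measured against the full change, C7-C8 stands at 43% of its change in bond order at the transition state, and C3-O4 stands at 77% of its change in bond order. For the pair, the two breaking bonds have made 60% of their change in bond order on average. The blind forecast that the transition state would be central holds: the transition state is central.

That leaves the energies, and we fix the terms on the board: energies are given in enthalpy at ωB97M-V/def2-TZVP//B3LYP-D3(BJ)/def2-SVP in the gas phase, unless something else is named, and a barrier is counted from the reactant at its lowest located minimum. The two sides of the step differ by a reaction energy in enthalpy between the separate, relaxed molecules of the two sides at ωB97M-V/def2-TZVP//B3LYP-D3(BJ)/def2-SVP in the gas phase that comes to -8.4 kcal/mol. For the climb itself, the barrier in enthalpy above the reactant at its lowest located minimum in the gas phase, always with the saddle point and the minima on both sides as optimised at B3LYP-D3(BJ)/def2-SVP, comes to 38.0 kcal/mol at B3LYP-D3(BJ)/def2-SVP, 43.5 kcal/mol at M06-2X/6-311+G(d,p), 45.0 kcal/mol at M06-2X/6-31G(d), 43.5 kcal/mol at ωB97X-D/def2-TZVP and 43.4 kcal/mol at ωB97M-V/def2-TZVP. The blind forecast of 40.0 kcal/mol for the barrier in enthalpy above the reactant at its lowest located minimum at ωB97M-V/def2-TZVP//B3LYP-D3(BJ)/def2-SVP in the gas phase lies 3.4 kcal/mol under the calculated value.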